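`CC[B:2](CC)[CH2:4][C:9](C1OCCO1)=[O:5]`

Start with what you can read off the drawing. Boron B2 carries two ethyl groups and is bonded to the methylene carbon C4. C4 is joined to the carbonyl carbon C9, and O5 is the carbonyl oxygen on C9. The remaining group on that carbon is a ring. The ring has five members, two of them oxygen. Here is the step as drawn: `CC[B:2](CC)[CH2:4][C:9](C1OCCO1)=[O:5]>>CC[B:2](CC)[O:5][C:9](C1OCCO1)=[CH2:4]`. As drawn, from left to right, this step is a 1,3-shift of boron from carbon to oxygen in an alpha-boryl ketone.

What has to change? The bond B2-O5 forms and B2-C4 breaks. C4-C9 rises to a double bond, and C9-O5 drops to a single bond.

What would you expect from these structures alone? The forecaster reasoned that boron bearing two ethyl groups should be strongly Lewis acidic, with an accessible empty orbital. The forecaster thought that O5 should reach that orbital readily. It reasoned that C4 could release boron while taking on partial enolate character. The forecaster concluded that the shift should come easily.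

And the energy of the whole step? The forecaster reasoned that the boron-oxygen bond should be much stronger than the carbon-boron bond it would replace. It expected a partial offset from giving up a carbon-oxygen double bond for a weaker carbon-carbon double bond. The forecaster concluded that the net change should be clearly downhill.

Now to the calculation. Energies are given in electronic energy at ωB97M-V/def2-TZVP//B3LYP-D3(BJ)/def2-SVP in the gas phase and a barrier is counted from the reactant at its lowest located minimum, unless something else is named. How high is the climb? The calculation finds a 14.2 kcal/mol barrier above the reactant at its lowest located minimum, in electronic energy at ωB97M-V/def2-TZVP//B3LYP-D3(BJ)/def2-SVP in the gas phase. The blind forecast of 12.0 kcal/mol for the barrier in electronic energy above the reactant at its lowest located minimum at ωB97M-V/def2-TZVP//B3LYP-D3(BJ)/def2-SVP in the gas phase turned out 2.2 kcal/mol too low.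

Next on the ladder stands a 13.1 kcal/mol barrier above the reactant at its lowest located minimum, in electronic energy with zero-point energy at ωB97M-V/def2-TZVP//B3LYP-D3(BJ)/def2-SVP in the gas phase. The enthalpy of activation is the enthalpy of the saddle point minus that of the reactant, which adds zero-point and thermal terms to the electronic energy. Here you get a 13.1 kcal/mol barrier above the reactant at its lowest located minimum, in enthalpy at ωB97M-V/def2-TZVP//B3LYP-D3(BJ)/def2-SVP in the gas phase. What about free energy? This step has a 12.4 kcal/mol barrier above the reactant at its lowest located minimum, in free energy (harmonic, 1 atm) at ωB97M-V/def2-TZVP//B3LYP-D3(BJ)/def2-SVP in the gas phase. Treat the soft vibrations differently and you reach a 12.9 kcal/mol barrier above the reactant at its lowest located minimum, in free energy (low modes after Grimme, 1 atm) at ωB97M-V/def2-TZVP//B3LYP-D3(BJ)/def2-SVP in the gas phase. The standard state comes last, with a 12.4 kcal/mol barrier above the reactant at its lowest located minimum, in free energy (harmonic, 1 M) at ωB97M-V/def2-TZVP//B3LYP-D3(BJ)/def2-SVP in the gas phase. Beside it stands a 12.9 kcal/mol barrier above the reactant at its lowest located minimum, in free energy (low modes after Grimme, 1 M) at ωB97M-V/def2-TZVP//B3LYP-D3(BJ)/def2-SVP in the gas phase.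

From where do you count? The minimum at the reactant end of the path is a starting point of its own, with an 8.3 kcal/mol barrier above the minimum at the reactant end of the path, in electronic energy at ωB97M-V/def2-TZVP//B3LYP-D3(BJ)/def2-SVP in the gas phase.

Where does the step lead? The path closes with a reaction energy of -18.4 kcal/mol between the minima at the two ends of the path, in electronic energy at ωB97M-V/def2-TZVP//B3LYP-D3(BJ)/def2-SVP in the gas phase. A second figure is a reaction energy of -20.0 kcal/mol between the minima at the two ends of the path, in electronic energy at B3LYP-D3(BJ)/def2-SVP in the gas phase. A third is a reaction energy of -14.9 kcal/mol between the reactant and the product, each at its lowest located minimum, in electronic energy at ωB97M-V/def2-TZVP//B3LYP-D3(BJ)/def2-SVP in the gas phase. The blind forecast of -18.0 kcal/mol for the reaction energy in electronic energy between the reactant and the product, each at its lowest located minimum at ωB97M-V/def2-TZVP//B3LYP-D3(BJ)/def2-SVP in the gas phase turned out 3.1 kcal/mol too low.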